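In `C/[N:5]=[CH:4]/[N-:3][N+:8]#[C:7]C1CCC1>>C[n:5]1[cH:4][n:3][n:8][c:7]1C1CCC1`, how much of the new C7-N5 bond is in place at the transition state? The step drawn here, read from left to right, is a ring closure of an N-imidoyl nitrile imine to a 4H-1,2,4-triazole. The open chain carries a methyl group on N5 and a cyclobutyl group on C7. C4 bears one hydrogen and links N5 to N3. N3 is drawn with a minus sign, N8 with a plus sign, and C7 is triply bonded to N8. The product is a five-membered ring. Its ring atoms, read around, are N5, C4, N3, N8 and C7. The drawing marks one new bond: C7-N5 forms, and no bond breaks.

For what follows, the charges are IAO charges and the bond orders are of Wiberg's kind, in the IAO basis, at B3LYP-D3(BJ)/def2-SVP. The drawing leaves several questions open. The triple bond C7-N8, the double bond C4-N5 and the link N3-C4 all end up in the new ring: how far has each of them moved while the new bond is forming? Do these changes run in one stretch of the path or in separate stretches? Does either end of the new bond change its charge on the way to the saddle point?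

For C7, the calculation places a charge of 0.07 e on C7 at the reactant end of the path beside a charge of 0.14 e on C7 at the transition state. The other end, N5, carries a charge of -0.36 e on N5 at the reactant end of the path and a charge of -0.35 e on N5 at the transition state.

Now the geometry of the saddle point and the bonds around it. The optimised structures have a C7-N5 distance of 2.47 Å and a C7-N5 distance of 1.38 Å at the product end of the path. The new bond shows a C7-N5 bond order of 0.19 at the transition state, and C7-N5 has covered 11% of the way to its product bond order. The other three bonds in question stand at an N3-C4 bond order of 1.21, a C7-N8 bond order of 2.25 and a C4-N5 bond order of 1.72. The saddle point is early, and along the path the bonds change in one stage.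

How high is the climb to this point, and where does the step end? What follows is electronic energy at ωB97M-V/def2-TZVP on geometries from B3LYP-D3(BJ)/def2-SVP in the gas phase, with each barrier counted from the minimum at the reactant end of the path, wherever nothing else is named. The ring closure has a barrier of 4.5 kcal/mol above the minimum at the reactant end of the path, in electronic energy at ωB97M-V/def2-TZVP//B3LYP-D3(BJ)/def2-SVP in the gas phase. The step ends with a reaction energy that comes to -61.2 kcal/mol between the minima at the two ends of the path, in electronic energy at ωB97M-V/def2-TZVP//B3LYP-D3(BJ)/def2-SVP in the gas phase.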